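`[F:5][C:3][F:8].O=[N+]([O-])c1cccc([C:7]#[C:2]c2ccccc2)c1`

The bonds to be made are C3-C7 and C3-C2, named by the labels of the reaction as drawn, `[F:5][C:3][F:8].O=[N+]([O-])c1cccc([C:7]#[C:2]c2ccccc2)c1>>O=[N+]([O-])c1cccc([C:7]2=[C:2](c3ccccc3)[C@:3]2([F:5])[F:8])c1`. The step drawn here, read from left to right, is an addition of a singlet carbene to an alkyne (a cyclopropene forms). Two molecules stand on the left. One is difluorocarbene: a single carbon, C3, that bears two fluorine atoms, F5 and F8, and has no other neighbour. The other is a diarylalkyne, in which C7 and C2 are joined by a triple bond. C7 carries a benzene ring with a nitro group, and C2 carries an unsubstituted phenyl ring. The nitro group stands meta to the ring carbon that holds C7. It is drawn with a positive nitrogen and a negative oxygen, and these two formal charges cancel, leaving each reactant neutral overall. Neither C7 nor C2 bears a hydrogen atom. One molecule stands on the right, a cyclopropene whose three-membered ring consists of C7, C2 and C3. C3-C7 and C3-C2 are the new bonds, and both end at the former carbene carbon, which has two neighbours on the left and four on the right. C7-C2 is a triple bond on the left and a double bond on the right, the one double bond of the new ring. No bond drawn on the left is gone, and no atom leaves its partner. Every atom of the two reactants appears in the one product.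

Both levels are run on one set of geometries, from B3LYP-D3(BJ)/def2-SVP; the comparison is of electronic energies in the gas phase; a reaction energy is the difference between the separate, relaxed molecules of the two sides. At B3LYP-D3(BJ)/def2-SVP this step's reaction energy is -57.5 kcal/mol; at B3LYP-D3(BJ)/def2-TZVP it is -50.9 kcal/mol; the shift is +6.6 kcal/mol. Among the 239 steps counted for this class, the same change of level shifts the reaction energy by +8.1 kcal/mol in the median, by +6.8 kcal/mol to +9.2 kcal/mol in eight of ten; this step is among those counted and lies under that span. Given a further step of the class, the estimate of the reaction energy at B3LYP-D3(BJ)/def2-TZVP is the value at B3LYP-D3(BJ)/def2-SVP plus 8.1 kcal/mol, give or take 1.3 kcal/mol, as far as that span reaches from the median; the margin tells how well the one level can stand in for the other in this class, not how accurate either is. On this step: -57.5 kcal/mol plus 8.1 kcal/mol gives -49.4 kcal/mol; the value computed at B3LYP-D3(BJ)/def2-TZVP is -50.9 kcal/mol, 1.5 kcal/mol away, outside the margin.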